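Take the reaction as drawn, `CC(=O)Oc1ccc(-[c:4]2[n:7][s:1][c:2](=O)[o:6]2)cc1>>CC(=O)Oc1ccc([C:4]#[N+:7][S-:1])cc1.O=[C:2]=[O:6]`, and look at what sits on the reacting atoms. C4 carries a benzene ring, and that ring has an acetate ester, joined through its oxygen, at the position opposite C4. C2 carries a carbonyl oxygen outside the ring. O6 and S1 are bonded only to their ring neighbours. As drawn, from left to right, this step is a loss of carbon dioxide from a 1,3,4-oxathiazol-2-one to a nitrile sulfide.

What is the molecule on the left? It is a five-membered ring of two carbons, a nitrogen, a sulfur and an oxygen. Go round it and you meet C4, N7, S1, C2 and O6, and O6 closes back onto C4. In the form with localised bonds, C4-N7 is a double bond and C2-O6 a single bond.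

Which bonds are gone on the right? C4-O6 breaks, and S1-C2 breaks. You are cutting the ring at two places, and it falls into two pieces. Is any pair of atoms newly joined? No: the change you can see among the remaining ring atoms lies in how their bonds are drawn.

And what stands on the right? Two separate molecules. One is the nitrile sulfide, where you see C4-N7 drawn as a triple bond and S1 as the terminal atom on N7. N7 bears a formal positive charge and S1 a formal negative charge. The other is carbon dioxide. There, C2-O6 is drawn as a double bond, and C2 has a second double bond to the former carbonyl oxygen.

Electronic energies in the gas phase are used throughout; a reaction energy is the difference between the separate, relaxed molecules of the two sides; one set of geometries, optimised at B3LYP-D3(BJ)/def2-SVP, serves both levels. From M06-2X/def2-TZVP to ωB97M-V/def2-TZVP this step's reaction energy goes from 17.3 kcal/mol to 21.9 kcal/mol; the shift is +4.6 kcal/mol. Over 261 counted steps of this class, the median shift is +4.7 kcal/mol and eight of ten fall between +4.4 kcal/mol and +5.0 kcal/mol; among those counted, this step lies inside that span. Given a further step of the class, add 4.7 kcal/mol to its reaction energy at M06-2X/def2-TZVP to estimate the one at ωB97M-V/def2-TZVP; the margin is 0.3 kcal/mol (how far the span above reaches from its median); the margin tells how well the one level can stand in for the other in this class, not how accurate either is. Applied to this step, the rule turns 17.3 kcal/mol into 22.0 kcal/mol (plus 4.7 kcal/mol); the calculation at ωB97M-V/def2-TZVP has 21.9 kcal/mol, a gap of 0.1 kcal/mol, inside the margin.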